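`CC[C@@:1]12O[C@@H:9]([CH:3]=[CH:6]1)[C:4](C(F)(F)F)=[C:7]2C(F)(F)F>>CC[c:1]1o[cH:9][cH:3][cH:6]1.FC(F)(F)[C:4]#[C:7]C(F)(F)F`

`Fc1cccc([C@:1]23O[C@H:9]([CH:3]=[CH:6]2)[C:4](C(F)(F)F)=[C:7]3C(F)(F)F)c1>>Fc1cccc(-[c:1]2o[cH:9][cH:3][cH:6]2)c1.FC(F)(F)[C:4]#[C:7]C(F)(F)F`

Each of the two reactions drawn here, read from left to right, is a retro-Diels-Alder loss of an alkyne from a 7-oxanorbornadiene to a furan.

Both reactions start from one bicyclic frame: a six-membered carbocycle of C1, C6, C3, C9, C4 and C7, spanned by an oxygen bridge between C1 and C9. Two double bonds are drawn in this frame, C6-C3 and C4-C7. C4 and C7 each carry a trifluoromethyl group, while C3, C6 and C9 each carry one hydrogen. In both the ethyl member and the 3-fluorophenyl member, the bonds that break are C1-C7 and C9-C4, and no pair of atoms becomes newly bonded. C4-C7 rises to a triple bond. The bridging oxygen stays on C1 and C9 and becomes the oxygen of a five-membered ring with C1, C6, C3 and C9. In that ring, C1-C6 and C3-C9 each rise to a double bond, and C6-C3 drops to a single bond.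

The one group that is changed stands on C1, an atom of the breaking bond C1-C7. The ethyl member has an ethyl group there, attached through its methylene carbon. The 3-fluorophenyl member has a benzene ring there, attached through a ring carbon, with the fluorine at a meta position of that ring, away from the reacting atoms. Each member gives a furan that bears its own group on C1, next to the ring oxygen. The second product of both is one alkyne, with a trifluoromethyl group at each end.

All barriers here come from one level, B3LYP-D3(BJ)/def2-SVP, in the gas phase; which barrier is the lower is said only for gaps over 1.0 kcal/mol; both kinds of energy rest on the geometries computed at B3LYP-D3(BJ)/def2-SVP, and the harmonic frequencies are computed there too; for either member a barrier is the height above the reactant at its lowest located minimum; the free energies are for 298.15 K, each molecule taken as an ideal gas at 1 atm.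

In electronic energy one finds a barrier of 32.1 kcal/mol for the ethyl member and of 28.6 kcal/mol for the 3-fluorophenyl member; between the two lies a gap of 3.5 kcal/mol, the 3-fluorophenyl member being the lower.

The barriers in free energy are 28.9 kcal/mol for the ethyl member and 25.6 kcal/mol for the 3-fluorophenyl member; the 3-fluorophenyl member's is the lower by 3.3 kcal/mol.

The ethyl member's barrier moves by -3.2 kcal/mol from electronic energy to free energy, the 3-fluorophenyl member's by -3.0 kcal/mol: the gap (the 3-fluorophenyl member's barrier less the ethyl member's) goes from -3.5 kcal/mol to -3.3 kcal/mol and so moves by 0.2 kcal/mol.

With 202 pairs of 157 reactions of this class counted, by size, the median move is 3.7 kcal/mol for a barrier and 0.2 kcal/mol for a gap, and eight gaps of ten move by 0.5 kcal/mol or less; among the 95 pairs with a called gap in electronic energy the order is the same in free energy for 82, the other way round for none and too close to call for 13; the count takes in this pair too.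

For a further pair of this class, take the gap in electronic energy as the estimate of the gap in free energy, usually to within 0.5 kcal/mol; against a gap's 0.2 kcal/mol, a barrier's own median move is 3.7 kcal/mol: twice as much or more; these numbers leave aside how near the harmonic treatment comes to the truth.

With 0.2 kcal/mol, the move of this pair's gap lies within the allowance of 0.5 kcal/mol; the order of the two holds, with the 3-fluorophenyl member the lower in electronic energy as in free energy.

How often such an estimate holds was counted on some computed cases of the class; for further cases it may hold less often.

Outside that comparison, on the same geometries, the more reliable ωB97M-V/def2-TZVP gives electronic barriers of 37.6 kcal/mol for the ethyl member and 35.7 kcal/mol for the 3-fluorophenyl member.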